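In the reactant `OC(C[N:6]=[O:9])[C:7](O)([OH:8])[CH3:4]` the carbon C7 carries four neighbours: the methyl group C4, the hydroxyl group whose oxygen is O8 and whose hydrogen is H8, another hydroxyl group, and a carbon of the chain that itself bears a hydroxyl group. That chain carbon is joined through a methylene group to the nitroso nitrogen N6, which is doubly bonded to O9. The product `OC(C[N:6]([OH:9])[CH3:4])[C:7](O)=[O:8]` has the methyl group on N6, the former H8 on O9, and a carboxylic acid group at C7. Reading one drawing against the other, C4-N6 forms and O9-H8 forms, while C4-C7 breaks and O8-H8 breaks. C7-O8 rises to a double bond, and N6-O9 drops to a single bond. At the transition state the reacting atoms form a ring of six atoms.

From the structures alone, the forecaster reasoned that the transfer of the methyl group would be the costly part. It reasoned that a methyl carbon has neither a lone pair nor a pi system to bind it to both ends during the passage, so a high barrier was expected. The hydrogen transfer was thought to be cheap by comparison. The forecaster therefore expected O8-H8 to change before C4-N6, with the growing carbonyl character at C7 expected to weaken the bond to the methyl group. The path should then show two stages through one transition state. The forecaster pictured the methyl carbon about midway between C7 and N6 at the saddle point, and it concluded that the transition state would be central.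

Two conventions are needed to follow the path. On energies, barriers are counted from the minimum at the reactant end of the path; unless something else is named they are given in electronic energy, in the gas phase, at B3LYP-D3(BJ)/def2-SVP. On the electronic description, charges are IAO charges and bond orders are Wiberg bond orders in the IAO basis.

The place to look on the way up is the methyl carbon, between the carbon it leaves and the nitrogen it goes to, and beside it the hydrogen between its two oxygens: 26% into the stretch of the path in which the bonds change, the electronic energy at B3LYP-D3(BJ)/def2-SVP in the gas phase stands at 25.8 kcal/mol above the minimum at the reactant end of the path; C4-N6 is 2.49 Å long (bond order 0.04), O9-H8 is 1.68 Å long (0.10), C4-C7 is 1.71 Å long (0.89), O8-H8 is 0.98 Å long (0.77).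

The next question is where on this stretch the top lies, and what it costs. According to the calculation, the transition state comes at 61% of the stretch of the path in which the bonds change. The path's own top corresponds to a barrier in electronic energy above the minimum at the reactant end of the path at B3LYP-D3(BJ)/def2-SVP in the gas phase that comes to 55.8 kcal/mol. A single-point energy on the same geometries yields a barrier in electronic energy above the minimum at the reactant end of the path at ωB97M-V/def2-TZVP//B3LYP-D3(BJ)/def2-SVP in the gas phase that comes to 67.2 kcal/mol. On the height, the blind forecast of 45.0 kcal/mol for the barrier in electronic energy above the minimum at the reactant end of the path at B3LYP-D3(BJ)/def2-SVP in the gas phase came out 10.8 kcal/mol too low. Regarding the location of the saddle point, the blind forecast that the transition state would be central holds: judged by how far the bond changes have come, the transition state is central.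

How the four bonds stand relative to each other at the top can be stated for some pairs. For the methyl carbon, at the transition state, C4-N6 is less advanced than C4-C7. For the hydrogen, at the transition state, O9-H8 and O8-H8 are about equally far along.

Beyond the top, the same four distances are worth reading again, now with attention to which partner each migrating atom is attached to: 75% into the stretch of the path in which the bonds change, the electronic energy at B3LYP-D3(BJ)/def2-SVP in the gas phase stands at 39.3 kcal/mol above the minimum at the reactant end of the path; C4-N6 is 2.08 Å long (bond order 0.74), O9-H8 is 1.01 Å long (0.68), C4-C7 is 2.44 Å long (0.08), O8-H8 is 1.47 Å long (0.19).

What remains is the sequence and the form of the path. The blind forecast that O8-H8 would change before C4-N6 along the path stays open: the calculation does not settle it. As to the number of stages, the forecast that the path would run in two stages does not hold: the path has a single stage.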